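The ring of atoms in which the bonds change can be traced in the reaction as drawn, `C=CC[N:9]=[N+:6]=[N-:3].Clc1cccc([C:2]#[CH:1])c1>>C=CC[n:9]1[n:6][n:3][c:2](-c2cccc(Cl)c2)[cH:1]1`. The step drawn here, read from left to right, is a 1,3-dipolar cycloaddition of an azide to an alkyne.

On the left, N9 carries the allyl group, N6 bears the formal positive charge and N3 the formal negative charge. In the partner, C1 carries hydrogen and C2 carries the chlorine-bearing aryl ring. Two bonds form, N9-C1 and N3-C2, and on the right the allyl group stands on N9 and the aryl ring on C2. At the saddle point, the five reacting atoms N9, N6, N3, C2 and C1 form a ring. That saddle point and the minima on both sides were optimised at B3LYP-D3(BJ)/def2-SVP, and each further level enters as a single point on those geometries. Two questions are open. How high is the barrier to reach that ring, and how far does the number differ from level to level?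

Unless the sentence names something else, read every energy as electronic energy at B3LYP-D3(BJ)/def2-SVP in the gas phase and every barrier as measured from the separated molecules. For the step as drawn, the calculation gives a barrier of 14.0 kcal/mol in electronic energy above the separated molecules at B3LYP-D3(BJ)/def2-SVP in the gas phase. A change of basis set yields a barrier of 13.2 kcal/mol in electronic energy above the separated molecules at B3LYP-D3(BJ)/6-31G(d)//B3LYP-D3(BJ)/def2-SVP in the gas phase. Another functional, paired with another basis set, brings a barrier of 17.3 kcal/mol in electronic energy above the separated molecules at PBE0-D3(BJ)/def2-TZVP//B3LYP-D3(BJ)/def2-SVP in the gas phase.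

Now the reaction energies, taken in the same order of levels. Between the two sides of the drawn step, the computed value is a -76.5 kcal/mol reaction energy in electronic energy between the separate, relaxed molecules of the two sides at B3LYP-D3(BJ)/def2-SVP in the gas phase. The level with the changed basis set gives a -77.5 kcal/mol reaction energy in electronic energy between the separate, relaxed molecules of the two sides at B3LYP-D3(BJ)/6-31G(d)//B3LYP-D3(BJ)/def2-SVP in the gas phase. The level with the other functional gives a -79.4 kcal/mol reaction energy in electronic energy between the separate, relaxed molecules of the two sides at PBE0-D3(BJ)/def2-TZVP//B3LYP-D3(BJ)/def2-SVP in the gas phase.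

What separates each single-point barrier from the one at the level of the optimisation? For the change of basis set, from B3LYP-D3(BJ)/def2-SVP to B3LYP-D3(BJ)/6-31G(d)//B3LYP-D3(BJ)/def2-SVP the barrier, counted from the separated molecules, moves by 0.8 kcal/mol: the two values count as about the same; both barriers are in electronic energy in the gas phase. For the other functional and its basis set, from B3LYP-D3(BJ)/def2-SVP to PBE0-D3(BJ)/def2-TZVP//B3LYP-D3(BJ)/def2-SVP the barrier, counted from the separated molecules, rises by 3.3 kcal/mol; both barriers are in electronic energy in the gas phase. Outside that comparison, ωB97M-V/def2-TZVP, which benchmarks usually find more accurate, gives this step a barrier of 19.8 kcal/mol and a reaction energy of -76.3 kcal/mol on the same geometries.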